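How far along its path does the saddle point of this cation's ring closure lie, and does the step go with others of its class?

Start with the groups on and next to the reacting atoms, as they stand in the drawn reaction: `CO[C+:6]([CH:8]=[CH2:4])[C:5](c1ccccc1)=[CH2:2]>>CO[C:6]1=[C:5](c2ccccc2)[CH2:2][CH2:4][CH+:8]1`. On the left is an open cation, a chain of five carbons that runs C4, C8, C6, C5, C2. The middle carbon, C6, carries the formal positive charge and a methoxy group, bonded through its oxygen. One neighbour of C6, the carbon C5, carries a phenyl group. The other neighbour, C8, carries one hydrogen. The two ends of the chain, C2 and C4, are methylene ends with two hydrogens each, and these are the atoms that meet. So the phenyl group stands next to one reacting end, on C5, while the carbon next to the other reacting end, C8, bears only its hydrogen. The methoxy group stands one carbon further in from both ends. The reactant has two drawn double bonds, C4-C8 and C5-C2, one on each side of C6.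

As drawn, from left to right, this step is a 4 pi electrocyclic ring closure of a pentadienyl cation.

Now follow the atoms from left to right. The two methylene ends join, and C4-C2 forms as the new bond. C4-C8 drops to a single bond. C5-C2 drops to a single bond. All of this belongs to the same step, and nothing is lost from the molecule: reactant and product hold the same atoms.

The product is again a cation, now with a five-membered ring of carbons. The methoxy group stays on C6 and the phenyl group stays on C5, both outside the new ring, and the two carbons that bear them are joined by a double bond as drawn. The formal positive charge now stands on C8, the ring carbon with one hydrogen, right next to C6. C2 and C4 are ring methylene groups, each still with its two hydrogens, with C2 bonded to C5 and C4 bonded to C8.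

At B3LYP-D3(BJ)/def2-SVP in the gas phase: electronic energies, counted from the minimum at the reactant end of the path; a bond's progress is the share made of its change in Wiberg bond order between the path's two ends. This step's barrier is 10.4 kcal/mol and its reaction energy -24.4 kcal/mol. The saddle point in numbers: C4-C2 2.26 Å (bond order 0.36). There the forming bond has come 33% of its way; in its class, 55 steps computed alike, the median is 29% and eight of ten lie between 20% and 44%: this step lies inside that span. Cut in two at their median reaction energy, -19.9 kcal/mol, these steps part so: the more downhill half has its saddle points at a median of 26%, the other half at 40%: in this class the bonds have come less far at the saddle points of the more downhill steps; this step is of the more downhill half. Beside two other classes computed alike, from the most downhill on, each with its median reaction energy and the median of how far the bonds have come at its saddle points: a gas-phase insertion of a singlet carbene into the O-H bond of a single alcohol molecule, 31 steps: -60.7 kcal/mol, 59%; this step's class, 55 steps: -19.9 kcal/mol, 29%; a [2+2] cycloreversion of a cyclobutanone to a ketene and an alkene, 34 steps: +22.7 kcal/mol, 52%. A next step of this step's class has 15 points to allow for around the class's median: eight of ten or more of its steps keep within that; less far the more downhill that next step is.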